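`CN[CH:6]=[O:5].C[CH:2](C)[NH:1]O`

The carbonyl carbon C6 of `CN[CH:6]=[O:5]` bears a hydrogen and the nitrogen of a methylamino group, and it is joined to O5 by a double bond. O5 has no other neighbour. In `C[CH:2](C)[NH:1]O`, N1 bears a hydrogen and a hydroxyl group, and its third bond goes to C2, the central carbon of an isopropyl group. C2 also carries two methyl groups and a hydrogen. The reaction as drawn is `CN[CH:6]=[O:5].C[CH:2](C)[NH:1]O>>CN[CH:6]([O:5][CH:2](C)C)[NH:1]O`. What is called its class here: steps of two public data sets, computed anew, whose bonds form, break and change in order between the same elements and in the same pattern as this one's.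

The first molecule is a formamide with a methyl group on its nitrogen, and the second is a hydroxylamine with an isopropyl group on its nitrogen. The two molecules combine into one. Two bonds form and one breaks, while a fourth bond changes its order. N1-C6 forms, joining the nitrogen of the hydroxylamine to the carbonyl carbon. C2-O5 forms, joining the isopropyl carbon to the carbonyl oxygen. C2-N1 breaks, and C6-O5 drops to a single bond. The isopropyl group thus exchanges N1 for O5 as its point of attachment. The nitrogen-oxygen bond of the hydroxyl group and the methylamino group appear unchanged on both sides of the drawn equation. In `CN[CH:6]([O:5][CH:2](C)C)[NH:1]O`, C6 bears four singly bonded neighbours: its hydrogen, the methylamino nitrogen, N1 and O5. O5 now links C6 to the isopropyl group, and N1 bears C6 in place of C2 beside its hydrogen and hydroxyl group. At the saddle point, N1, C2, O5 and C6 form a ring of four atoms.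

Electronic energies in the gas phase, barriers from the separated molecules; both levels on geometries from B3LYP-D3(BJ)/def2-SVP. This step's barrier is 73.6 kcal/mol at M06-2X/def2-TZVP and 71.0 kcal/mol at ωB97M-V/def2-TZVP: it moves by -2.6 kcal/mol. Its class, 121 steps computed alike, has a median of -1.0 kcal/mol for that change, with eight of ten from -2.4 kcal/mol to -0.1 kcal/mol: this step lies under the lower end of that span. For a next step of this class computed alike: add the class's median to the barrier at M06-2X/def2-TZVP and allow for 1.4 kcal/mol: in eight of ten or more of these steps the sum lay that near the barrier at ωB97M-V/def2-TZVP. On this step itself 73.6 kcal/mol with the median added gives 72.6 kcal/mol, 1.6 kcal/mol from the 71.0 kcal/mol at ωB97M-V/def2-TZVP: outside that allowance; taken as it is, the barrier at M06-2X/def2-TZVP misses that at ωB97M-V/def2-TZVP by 2.6 kcal/mol; this step is one of the 121 steps counted.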